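`C[N+:9](=[CH2:1])[N-:7]C(=O)c1ccccc1.FC(F)(F)[C:6]#[CH:3]`

The single change between the two reactions sits on C6 of the alkyne: one member carries a trifluoromethyl group there, the other a methyl group. The trifluoromethyl member runs `C[N+:9](=[CH2:1])[N-:7]C(=O)c1ccccc1.FC(F)(F)[C:6]#[CH:3]>>C[N:9]1[CH2:1][C:6](C(F)(F)F)=[CH:3][N:7]1C(=O)c1ccccc1`. The methyl member has `C#CC` as its alkyne and the same partner.

In both members two bonds form, C1-C6 and N7-C3, while C1-N9 drops to a single bond and C3-C6 drops from a triple to a double bond. The drawn product holds a five-membered ring. The varied group stands directly on C6, an atom that gains a bond. What does the swap do to the barrier? What do the two new bonds look like at the transition state? Where does the step end?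

Start with the barrier. The level is ωB97M-V/def2-TZVP//B3LYP-D3(BJ)/def2-SVP in the gas phase and the energies are given in electronic energy, unless something else is named; a barrier is counted from the separated molecules. Across the pair, from the methyl member to the trifluoromethyl member the barrier in electronic energy above the separated molecules at ωB97M-V/def2-TZVP//B3LYP-D3(BJ)/def2-SVP in the gas phase goes down by 8.1 kcal/mol, from 14.6 kcal/mol to 6.5 kcal/mol.

Now the saddle points. The varied group stands on C6. The next bond to ask about is C1-C6. How long is it in each member? C1-C6 at the transition state of the trifluoromethyl member, 2.31 Å, is longer than that bond at the transition state of the methyl member, 2.22 Å.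

At the other end of the alkyne, C3 meets N7. What is the distance there? The calculation has N7-C3 at 2.29 Å at the transition state of the methyl member, beside N7-C3 at 2.26 Å at the transition state of the trifluoromethyl member.

Bond orders come next. By bond order is meant the Wiberg bond order in the IAO basis, at B3LYP-D3(BJ)/def2-SVP. How far have the new bonds come? The mean share of their change in bond order that the two forming bonds have made at the transition state of the methyl member, 27%, and that at the transition state of the trifluoromethyl member, 23%, are about the same. Where does that place the saddle points on the path? The transition state is early in both members.

How evenly do the two bonds change? The synchronicity at the transition state of the methyl member, 0.83, is smaller than that at the transition state of the trifluoromethyl member, 0.95. In the trifluoromethyl member, which of the two is further along? C1-C6 and N7-C3 are about equally far along at the transition state of the trifluoromethyl member.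

Where does the step end? Both members close the ring, with C1 bound to C6 and C3 bound to N7. The reaction energy in electronic energy between the separate, relaxed molecules of the two sides at ωB97M-V/def2-TZVP//B3LYP-D3(BJ)/def2-SVP in the gas phase for the trifluoromethyl member, -66.8 kcal/mol, is lower than that for the methyl member, -58.7 kcal/mol.

One question stays for the end. Does the barrier go along with the C1-C6 distance at the transition state? In this pair the lower barrier in electronic energy above the separated molecules at ωB97M-V/def2-TZVP//B3LYP-D3(BJ)/def2-SVP in the gas phase goes with the longer C1-C6 distance at the transition state.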